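The exam question asks for the course of one step, from the two reactants to the ring product, told along its computed path. The reaction as drawn, with labels on the reacting atoms, is `O=[C:3]=[C:1](F)F.COC(=O)CC[C:9]#[CH:4]>>COC(=O)CC[C:9]1=[CH:4][C:3](=O)[C:1]1(F)F`. In the ketene `O=[C:3]=[C:1](F)F`, C1 carries two fluorine atoms and is double-bonded to C3, and C3 is double-bonded to the oxygen atom. In the alkyne `[CH:4]#[C:9]CCC(=O)OC`, C4 is the terminal carbon and bears one hydrogen atom. C9, triple-bonded to C4, carries a chain of two methylene groups that ends in the methyl ester group. The ester group is drawn alike on both sides of the arrow, and so is each fluorine atom on C1. Two bonds form, C1-C9 and C3-C4. C1-C3 drops to a single bond. C4-C9, triple in the alkyne, is double in the product. The product `COC(=O)CC[C:9]1=[CH:4][C:3](=O)[C:1]1(F)F` holds a four-membered ring. C3 keeps its oxygen atom as a ketone carbonyl and C4 keeps its hydrogen atom.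

As drawn, from left to right, this step is a [2+2] cycloaddition of a ketene with an alkyne to a cyclobutenone.

Two matters stay open: the place of the transition state on the path and the order in which the two new bonds change. Before any energy, unless something else is named, an energy here is an electronic energy at B3LYP-D3(BJ)/def2-SVP in the gas phase and a barrier is counted from the complex of the two partners. By bond order is meant the Wiberg bond order in the IAO basis.

Where does the transition state lie on the stretch in which the bonds change? 17% of the stretch of the path in which the bonds change lies before the transition state. For the pair C1-C9 and C3-C4, once 17% of the stretch of the path in which the bonds change lies behind, the electronic energy at B3LYP-D3(BJ)/def2-SVP in the gas phase has come to 6.4 kcal/mol above the complex of the two partners; C1-C9 measures 2.83 Å (bond order 0.07), C3-C4 measures 1.97 Å (0.35). How high is the barrier? The calculation gives a barrier of 6.4 kcal/mol in electronic energy above the complex of the two partners at B3LYP-D3(BJ)/def2-SVP in the gas phase. Beside it stands a barrier of 8.8 kcal/mol in electronic energy above the complex of the two partners at ωB97M-V/def2-TZVP//B3LYP-D3(BJ)/def2-SVP in the gas phase. How far have the two forming bonds come at the transition state? The two forming bonds have made 20% of their change in bond order at the transition state, on average: by that measure (under 40% early, over 60% late) it is early; where it lies on the way, in per cent of the stretch, is another measure.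

Do C1-C9 and C3-C4 change together or one after the other? Along the path C1-C9 lags behind C3-C4. In figures, C3-C4 has made half of its change by 23% of the stretch of the path in which the bonds change, and C1-C9 has made half of its change by 66% of that stretch. The path runs in two stages through a single transition state, with no minimum between them.

The atoms to watch are still C1, C9, C3 and C4, and once 100% of the stretch of the path in which the bonds change lies behind, the electronic energy at B3LYP-D3(BJ)/def2-SVP in the gas phase has come to 39.7 kcal/mol below the complex of the two partners; C1-C9 measures 1.67 Å (bond order 0.88), C3-C4 measures 1.48 Å (1.02). The point at 100% of that stretch is not the path's end: its energy stands 28.8 kcal/mol above the minimum at the product end of the path. For the step, the calculation finds a reaction energy of -68.5 kcal/mol in electronic energy between the minima at the two ends of the path at B3LYP-D3(BJ)/def2-SVP in the gas phase.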